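`C[N+:8](C)([CH2:9][CH:6]=[CH2:3])[CH-:7][c:1]1cc(F)cc(F)c1`

Which bonds change in this step, and what barrier does it have in two kinds of calculation?

C7 bears a formal negative charge, one hydrogen and an aryl ring, attached through C1, whose two fluorine atoms both stand meta to C1. Next to C7 stands N8, a quaternary nitrogen with a formal positive charge and two methyl groups. The fourth substituent on N8 is an allyl chain: the methylene carbon C9, the alkene carbon C6 and the terminal alkene carbon C3.

The step as drawn is `C[N+:8](C)([CH2:9][CH:6]=[CH2:3])[CH-:7][c:1]1cc(F)cc(F)c1>>C[N:8](C)[C@H:7]([CH2:3][CH:6]=[CH2:9])[c:1]1cc(F)cc(F)c1`. As drawn, from left to right, this step is a [2,3]-sigmatropic rearrangement of an allylic sulfonium or ammonium ylide.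

The two formal charges of the reactant stand on neighbouring atoms, and the molecule as a whole is neutral. C3-C7 forms, joining the terminal alkene carbon of the chain to the negatively charged carbon. C9-N8 breaks, parting the other end of the allyl chain from the nitrogen. In the same step, C3-C6 drops to a single bond and C6-C9 rises to a double bond.

The product, `[CH2:9]=[CH:6][CH2:3][C@H:7]([c:1]1cc(F)cc(F)c1)[N:8](C)C`, is a tertiary amine with no formal charges. Its C7 is a stereocentre, drawn with one configuration, and now bears a hydrogen, the aryl ring, N8 and the new bond to C3. C9 is now the terminal carbon of the alkene, and N8 is a neutral nitrogen.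

Counted from the reactant at its lowest located minimum: electronic energies, gas phase, geometries from B3LYP-D3(BJ)/def2-SVP throughout. From M06-2X/def2-TZVP to ωB97M-V/def2-TZVP this step's barrier goes from 5.4 kcal/mol to 6.1 kcal/mol: by +0.7 kcal/mol. The class's own record, 67 steps computed alike: a median move of +0.9 kcal/mol, eight of ten from +0.5 kcal/mol to +1.5 kcal/mol: this step lies inside that span. For a next step computed alike expect the barrier at ωB97M-V/def2-TZVP within 0.6 kcal/mol of its barrier at M06-2X/def2-TZVP plus the class's median: in the class itself that held for eight of ten or more of the steps. Left as they are, this step's two barriers are 0.7 kcal/mol apart; adding the median gives 6.3 kcal/mol and leaves 0.2 kcal/mol: within the allowance. The 67 steps counted include this step.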